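In `COC(=O)[C:9](S(C)(=O)=O)=[N+:2]=[N-:1]`, the carbon C9 carries a methyl ester group and a methylsulfonyl group, and it has no hydrogen. Its third neighbour is N2, which bears a formal plus charge, and N1 at the outer end of the chain bears a formal minus charge. The other reactant, `CC(=O)[C:8]#[CH:6]`, is a small ketone with a carbon-carbon triple bond between C8 and C6: C8 bears an acetyl group and C6 bears one hydrogen. The step as drawn is `COC(=O)[C:9](S(C)(=O)=O)=[N+:2]=[N-:1].CC(=O)[C:8]#[CH:6]>>COC(=O)[C@:9]1(S(C)(=O)=O)[N:2]=[N:1][CH:6]=[C:8]1C(C)=O`. The step drawn here, read from left to right, is a 1,3-dipolar cycloaddition of a diazo compound to an alkyne.

On the right of the arrow, the two molecules have become one, and every atom of both reactants appears in it. That product has a ring of five atoms: C9, N2, N1, C6 and C8. Two bonds are new, C9-C8 and N1-C6. The new bond C9-C8 joins the carbon with the ester and sulfonyl groups to the carbon with the acetyl group, and the new bond N1-C6 joins the outer nitrogen to the carbon with the hydrogen. No bond is drawn as broken, and no atom or group leaves either molecule. C9-N2 drops to a single bond. C8-C6 drops to a double bond. The two ring nitrogens are drawn with a double bond between them and with no formal charge. C9 is now a ring carbon with four different neighbours, namely the ester carbon, the sulfur, N2 and C8, and the product is drawn as one mirror form at that centre.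

A reaction energy is the difference between the separate, relaxed molecules of the two sides; all energies are electronic energies in the gas phase; the geometries come from B3LYP-D3(BJ)/def2-SVP and stay the same at both levels. For this step the calculation gives a reaction energy of -44.3 kcal/mol at M06-2X/def2-TZVP and of -49.2 kcal/mol at ωB97M-V/def2-TZVP: a shift of -4.9 kcal/mol. For this class (479 counted steps), the shift has a median of -5.3 kcal/mol, eight of ten from -6.2 kcal/mol to -4.4 kcal/mol; this step is among those counted and lies inside that span. For a further step of this class, the reaction energy at ωB97M-V/def2-TZVP is estimated as the one at M06-2X/def2-TZVP less 5.3 kcal/mol, usually to within 0.9 kcal/mol, that span's farthest reach from its median; the margin tells how well the one level can stand in for the other in this class, not how accurate either is. Worked on this step, -44.3 kcal/mol less 5.3 kcal/mol makes -49.6 kcal/mol; the calculation at ωB97M-V/def2-TZVP has -49.2 kcal/mol, a gap of 0.4 kcal/mol, inside the margin.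

How often such an estimate holds was counted on some computed cases of the class; for further cases it may hold less often.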